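`C[Si](C)(C)/[CH:5]=[CH:9]/[CH2:8][B:2](Cl)Cl>>C[Si](C)(C)[C@H:5]([CH:9]=[CH2:8])[B:2](Cl)Cl`

`Clc1ccc(/[CH:5]=[CH:9]/[CH2:8][B:2](Cl)Cl)cc1>>Clc1ccc([C@H:5]([B:2](Cl)Cl)[CH:9]=[CH2:8])cc1`

The two reactions shown share their class: either one, taken from left to right as drawn, is a 1,3-borotropic shift of an allylboron compound.

The single change between the two structures is the group on C5: the trimethylsilyl member has a trimethylsilyl group there, the 4-chlorophenyl member a 4-chlorophenyl group. On the left-hand side of each reaction, boron B2, carrying two chlorines, is bonded to the methylene carbon C8; C8 is bonded to C9, and C9 is double-bonded to C5, which holds the changed group. On the right-hand side, B2 is bonded to C5, and C8 is the terminal methylene of a vinyl group attached to C5 through C9. In both reactions the B2-C5 bond forms and the B2-C8 bond breaks. C9-C5 drops to a single bond, and C8-C9 rises to a double bond. The changed group stands on C5, an atom whose bonds change, on both sides. On the left-hand side, C9 and C8 lie between C5 and B2. On the right-hand side, C5 carries the group and B2 directly. In the trimethylsilyl member, silicon is the atom bonded to C5, with three methyl groups on it. In the 4-chlorophenyl member, a ring carbon is bonded to C5, and the chlorine stands on the ring position opposite that carbon.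

The four numbers rest on the structures optimised in the gas phase; either member's reaction energy is a difference between the reactant and the product, each at its lowest located minimum: right-hand side less left-hand side; only the medium changes; the reaction energies stay electronic and at B3LYP-D3(BJ)/def2-SVP; reaction energies are ranked with their signs, the more negative being the lower, and not ranked at 1.0 kcal/mol or less apart. In the gas phase the trimethylsilyl member shows a reaction energy of -5.6 kcal/mol, the 4-chlorophenyl member one of 6.2 kcal/mol; the difference comes to 11.8 kcal/mol, and the lower value belongs to the trimethylsilyl member. Taken in a conductor-like polarizable continuum model of toluene, the reaction energy is -5.8 kcal/mol in the trimethylsilyl member's case and 6.3 kcal/mol in the 4-chlorophenyl member's: the trimethylsilyl member is lower in reaction energy by 12.1 kcal/mol. On paper, the 4-chlorophenyl member's reaction forwards and the trimethylsilyl member's backwards add up to an exchange, whose energy is the 4-chlorophenyl member's reaction energy less the trimethylsilyl member's. Putting the conductor-like model of toluene in place of the gas phase shifts the trimethylsilyl member's reaction energy by -0.2 kcal/mol and the 4-chlorophenyl member's by +0.1 kcal/mol: the difference goes from +11.8 kcal/mol to +12.1 kcal/mol, a change of 0.3 kcal/mol. For 88 pairs from 89 reactions of the class, the median sizes are 0.2 kcal/mol for the shift of a reaction energy and 0.2 kcal/mol for the change of a difference; in eight pairs out of ten the change stays at 0.4 kcal/mol or less; ranking is possible in the gas phase for 69 pairs: in the conductor-like model of toluene the ranking comes out the same in 69, opposite in none, too close to call in none; that count includes this pair. On a further pair from this class, carry the difference in the gas phase over unchanged; eight times out of ten the difference in the conductor-like model of toluene lies within 0.4 kcal/mol of that; in 69 of the 69 ranked pairs the lower member stays the same; single reaction energies are shifted no more than differences in this class: 0.2 kcal/mol against 0.2 kcal/mol in the median; the counts compare one setting with the other and give no verdict on the continuum model. Held against that rule, this pair's difference changes by 0.3 kcal/mol, within the rule's 0.4 kcal/mol; the trimethylsilyl member stays the lower member, in the gas phase and in the conductor-like model of toluene.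

How often such an estimate holds was counted on some computed cases of the class; for further cases it may hold less often.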